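The drawing is `Cl[C:10]1=[CH:4][CH2:5][CH2:6][CH:11]=[CH:3]1.[CH2:13]=[CH2:2]>>Cl[c:10]1[cH:4][cH:5][cH:6][cH:11][cH:3]1.[CH3:13][CH3:2]`. The six-membered ring of `Cl[C:10]1=[CH:4][CH2:5][CH2:6][CH:11]=[CH:3]1` carries one substituent, a chlorine. The chlorine stands on C10, and C10 has a double bond to C4. C4 is bonded to C5, one of the two reacting ring carbons, which leaves a single ring atom between the chlorine's carbon and C5. The other reacting ring carbon, C6, is bonded to C5 and to C11, and C11 has a double bond to C3. Each of C5 and C6 carries two hydrogens, and one of each pair moves: H5 on C5 and H6 on C6. The acceptor `[CH2:13]=[CH2:2]` has hydrogens alone on C13 and C2.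

What must change can be read from the two sides. H5-C5 breaks and H5-C13 forms; C6-H6 breaks and H6-C2 forms. C13-C2 drops to a single bond.

As drawn, from left to right, this step is a transfer of two hydrogens from a dihydroarene to an alkene, drawn as one step.

How high is the saddle point between these two ends, and does the answer stay one number when the kind of energy changes? The level is ωB97M-V/def2-TZVP//B3LYP-D3(BJ)/def2-SVP in the gas phase and the energies are given in electronic energy, unless something else is named; a barrier is counted from the separated molecules. On that footing, the calculation finds a 34.2 kcal/mol barrier in electronic energy above the separated molecules at ωB97M-V/def2-TZVP//B3LYP-D3(BJ)/def2-SVP in the gas phase.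

Zero-point energy is the vibrational energy that a molecule keeps even in its lowest vibrational state. What does that term do to the climb? With it included, the step has a 31.9 kcal/mol barrier in electronic energy with zero-point energy above the separated molecules at ωB97M-V/def2-TZVP//B3LYP-D3(BJ)/def2-SVP in the gas phase.

Where does enthalpy place the saddle point? The step there shows a 30.9 kcal/mol barrier in enthalpy above the separated molecules at ωB97M-V/def2-TZVP//B3LYP-D3(BJ)/def2-SVP in the gas phase.

And free energy? The harmonic treatment comes to a 42.8 kcal/mol barrier in free energy (harmonic, 1 atm) above the separated molecules at ωB97M-V/def2-TZVP//B3LYP-D3(BJ)/def2-SVP in the gas phase. Seen as a shift, going from electronic energy to free energy (harmonic, 1 atm) at B3LYP-D3(BJ)/def2-SVP in the gas phase raises the barrier, counted from the separated molecules, by 8.6 kcal/mol.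

How much hangs on the handling of the low modes? Treating them after Grimme, the calculation arrives at a 43.1 kcal/mol barrier in free energy (low modes after Grimme, 1 atm) above the separated molecules at ωB97M-V/def2-TZVP//B3LYP-D3(BJ)/def2-SVP in the gas phase.

What remains is the standard state. Taken at the molar standard state, the harmonic treatment comes to a 40.9 kcal/mol barrier in free energy (harmonic, 1 M) above the separated molecules at ωB97M-V/def2-TZVP//B3LYP-D3(BJ)/def2-SVP in the gas phase. The low modes after Grimme at that standard state come to a 41.2 kcal/mol barrier in free energy (low modes after Grimme, 1 M) above the separated molecules at ωB97M-V/def2-TZVP//B3LYP-D3(BJ)/def2-SVP in the gas phase.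

Where does the step lead?

The step has a -43.1 kcal/mol reaction energy in electronic energy between the minima at the two ends of the path at B3LYP-D3(BJ)/def2-SVP in the gas phase.

It also has a -40.1 kcal/mol reaction energy in electronic energy between the minima at the two ends of the path at ωB97M-V/def2-TZVP//B3LYP-D3(BJ)/def2-SVP in the gas phase.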